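Before any energy, look at what the drawing fixes. The methoxy member is drawn as `CO[C:9]1=[C:11](C)[C@@H:3]2[O:5][C:7](=O)[C@@:2]1(F)[CH:1]=[CH:8]2>>O=[C:7]=[O:5].CO[c:9]1[c:2](F)[cH:1][cH:8][cH:3][c:11]1C`. Two bonds break, C2-C7 and C3-O5; carbon dioxide leaves, and a benzene ring of six carbons stays behind. C2 bears fluorine and C3 bears a hydrogen. C11, next to C3, carries a methyl group. C9 stands next to C2, two bonds from C3, and carries the methoxy group. The bromo member, `C[C:11]1=[C:9](Br)[C@:2]2(F)[CH:1]=[CH:8][C@H:3]1[O:5][C:7]2=O`, has bromine on C9 in that place. C9 lies on neither of the two breaking bonds.

What should a change at that position do? The forecaster pictured positive character at C3 relayed through C11 into C9. It reasoned that methoxy should stabilise the transition state there through its oxygen lone pairs. The forecaster judged that bromine would give much less help. The forecaster expected the methoxy member to have the lower barrier and expected a definite gap between the two.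

Unless something else is named, an energy here is an electronic energy at ωB97M-V/def2-TZVP on geometries from B3LYP-D3(BJ)/def2-SVP in the gas phase, and a barrier is counted from the minimum at the reactant end of the path. The blind forecast that the methoxy member would have the lower barrier holds: the barrier in electronic energy above the minimum at the reactant end of the path at ωB97M-V/def2-TZVP//B3LYP-D3(BJ)/def2-SVP in the gas phase for the methoxy member, 17.1 kcal/mol, is lower than that for the bromo member, 19.5 kcal/mol. In the calculation, the barrier in electronic energy above the minimum at the reactant end of the path at ωB97M-V/def2-TZVP//B3LYP-D3(BJ)/def2-SVP in the gas phase of the bromo member lies 2.4 kcal/mol above that of the methoxy member. As to the size of that difference, the blind forecast of 2.5 kcal/mol for the gap by which the methoxy member would lie below the other, both barriers taken in electronic energy above the minimum at the reactant end of the path at ωB97M-V/def2-TZVP//B3LYP-D3(BJ)/def2-SVP in the gas phase, came out 0.1 kcal/mol too large, which counts as a hit.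

Two barriers alone leave open what happens at each transition state. For the bonds and atoms, bond orders are Wiberg bond orders in the IAO basis and charges are IAO charges, at B3LYP-D3(BJ)/def2-SVP. The group stands next to C2. The bond to ask about next is C2-C7. How far has it come in each member? The share of its change in bond order that C2-C7 has made at the transition state of the bromo member, 30%, is larger than that at the transition state of the methoxy member, 21%. What does C2 itself carry at that point? The charge on C2 at the transition state of the bromo member, 0.24 e, is more positive than that at the transition state of the methoxy member, 0.21 e.

The other breaking bond, C3-O5, still needs checking, along with the atoms C3, O5 and C7. The two members are about the same in the share of its change in bond order that C3-O5 has made, the charge on C3, the charge on O5 and the charge on C7, all at the transition state. Within one member, how do the two breaking bonds stand to each other? C3-O5 is further along than C2-C7 at the transition state of the methoxy member, and at the transition state of the bromo member, C3-O5 is further along than C2-C7. Where on the path does each transition state stand? The transition state is early in both members. And where does the step end? The reaction energy in electronic energy between the minima at the two ends of the path at ωB97M-V/def2-TZVP//B3LYP-D3(BJ)/def2-SVP in the gas phase for the methoxy member, -49.5 kcal/mol, and that for the bromo member, -50.0 kcal/mol, are about the same.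

One more question: how far does the difference between the two barriers hang on the energy method? The methoxy member has a barrier of 11.6 kcal/mol in electronic energy above the minimum at the reactant end of the path at B3LYP-D3(BJ)/def2-SVP in the gas phase for the methoxy member. The bromo member has a barrier of 14.5 kcal/mol in electronic energy above the minimum at the reactant end of the path at B3LYP-D3(BJ)/def2-SVP in the gas phase for the bromo member.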